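`CC(=O)O[CH2:4][C:5]1([N+:8](=[O:1])[O-:2])CCCC1`

Reading the drawing. C5 is a ring carbon with no hydrogen on it, and it carries the nitro group through C5-N8. Next door sits C4, outside the ring, a methylene carbon that holds two hydrogens, one of them H4, and the single-bonded oxygen of the ester group. The nitro oxygens are O1 and O2: N8 carries the formal plus charge, O2 the formal minus charge, and O1 is drawn double to N8. The ring itself has five carbons. The drawing changes no bond inside the ester group.

The step as drawn: `CC(=O)O[CH2:4][C:5]1([N+:8](=[O:1])[O-:2])CCCC1>>CC(=O)O[CH:4]=[C:5]1CCCC1.[N:8](=[O:1])[OH:2]`

As drawn, from left to right, this step is a five-centre loss of nitrous acid from a nitroalkane.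

Setting the two sides against each other, H4 leaves C4 and ends up on O2, so H4-O2 forms and H4-C4 breaks. C5-N8 breaks too, which takes nitrogen and both its oxygens off the ring carbon. C4-C5 rises to a double bond, and the ester oxygen now sits on an alkene carbon. That makes two bonds that break and one that forms, all in the same step. What the drawing leaves open is where along the path the energy peaks, how high that peak stands, and how these bonds move against one another.

For everything below: unless the sentence names something else, read every energy as electronic energy at B3LYP-D3(BJ)/def2-SVP in the gas phase and every barrier as measured from the minimum at the reactant end of the path. Bond orders are Wiberg bond orders in the IAO basis.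

The bonds to watch are H4-O2, H4-C4 and C5-N8. In the calculation, once 4% of the stretch of the path in which the bonds change lies behind, the electronic energy at B3LYP-D3(BJ)/def2-SVP in the gas phase has come to 11.5 kcal/mol above the minimum at the reactant end of the path; H4-O2 measures 2.10 Å (bond order 0.02), H4-C4 measures 1.09 Å (0.91), C5-N8 measures 1.74 Å (0.71).

Where does the transition state lie? The transition state is reached at 79% of the stretch of the path in which the bonds change. How high does it stand? The climb to it comes out as a 43.9 kcal/mol barrier in electronic energy above the minimum at the reactant end of the path at B3LYP-D3(BJ)/def2-SVP in the gas phase. Right beside it goes a 47.0 kcal/mol barrier in electronic energy above the minimum at the reactant end of the path at ωB97M-V/def2-TZVP//B3LYP-D3(BJ)/def2-SVP in the gas phase.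

How far have the three forming and breaking bonds come by then? Early or late is judged here by the bond orders: on average the three forming and breaking bonds have come 62% of their way at the transition state (early under 40%, late over 60%), which makes it late; the place on the way, in per cent of the stretch, is a second measure.

Do H4-C4 and H4-O2 change together or one after the other? Along the path H4-C4 and H4-O2 change together. H4-C4 is half changed at 78% of the stretch of the path in which the bonds change, and H4-O2 is half changed at 79% of that stretch.

And C5-N8 at the transition state? At the transition state, C5-N8 is further along than H4-O2, and at the transition state, C5-N8 is further along than H4-C4. C5-N8 is half changed at 51% of the stretch of the path in which the bonds change. Along the path the bonds change in one stage.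

Back to H4-O2, H4-C4 and C5-N8: once 99% of the stretch of the path in which the bonds change lies behind, the electronic energy at B3LYP-D3(BJ)/def2-SVP in the gas phase has come to 33.5 kcal/mol above the minimum at the reactant end of the path; H4-O2 measures 1.00 Å (bond order 0.74), H4-C4 measures 1.80 Å (0.09), C5-N8 measures 2.47 Å (0.03). The point at 99% of that stretch is not the path's end: its energy stands 13.4 kcal/mol above the minimum at the product end of the path. The calculation gives a 20.1 kcal/mol reaction energy in electronic energy between the minima at the two ends of the path at B3LYP-D3(BJ)/def2-SVP in the gas phase.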